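`C/N=[CH:7]\[NH2:5].C=[C:2]=[O:6]`

Let us start with the ring in which the bonds change: at the saddle point the reacting atoms C2, O6, C7 and N5 form a ring of four atoms. We draw the two molecules side by side, `C/N=[CH:7]\[NH2:5]` and `C=[C:2]=[O:6]`. In the amidine, N5 is the amino nitrogen and it sits on C7, the carbon that also carries the double bond to the methyl-bearing nitrogen. In the other molecule, C2 is the central carbon, doubly bonded to O6 on one side and to a methylene end on the other.

Now we read off the product, `C=[C:2]([O:6]/[CH:7]=N\C)[NH2:5]`. The amino group has moved onto C2, and O6 bridges C2 and C7. Two bonds form and one breaks. C2-N5 forms. C7-O6 forms. N5-C7 breaks. C2-O6 drops to a single bond. The methylene end keeps its double bond to C2, and the double bond from C7 to nitrogen is still there as drawn.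

How high is the climb through such a ring, and how much does the number move when we change the level on the same set of optimised structures? We need a convention at this point: energies are given in electronic energy at B3LYP-D3(BJ)/def2-SVP in the gas phase, unless something else is named, and a barrier is counted from the separated molecules.

For the geometry's own level we write on the board a barrier of 34.2 kcal/mol in electronic energy above the separated molecules at B3LYP-D3(BJ)/def2-SVP in the gas phase.

What do single points at the two other levels give? We take them one by one. Next on the board comes a barrier of 39.3 kcal/mol in electronic energy above the separated molecules at M06-2X/def2-TZVP//B3LYP-D3(BJ)/def2-SVP in the gas phase. Set against our starting value, in electronic energy in the gas phase, the change from B3LYP-D3(BJ)/def2-SVP to M06-2X/def2-TZVP//B3LYP-D3(BJ)/def2-SVP raises the barrier, counted from the separated molecules, by 5.1 kcal/mol.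

Then we turn to the third level, where the calculation finds a barrier of 38.6 kcal/mol in electronic energy above the separated molecules at ωB97M-V/def2-TZVP//B3LYP-D3(BJ)/def2-SVP in the gas phase. Against the geometry's own level again, in electronic energy in the gas phase, the change from B3LYP-D3(BJ)/def2-SVP to ωB97M-V/def2-TZVP//B3LYP-D3(BJ)/def2-SVP raises the barrier, counted from the separated molecules, by 4.4 kcal/mol.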